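Two structures, one step: `C/[C:3]([CH3:6])=[S+:5]/[C-:2]1CCC1>>C[C:3](=[CH2:6])[S:5][CH:2]1CCC1`. The forecaster thought at once of a strong base and an acid held inside one molecule. Before I go on, I read the drawing myself. S5 carries a positive charge and is double bonded to C3. C2 carries a negative charge, sits in a ring and is joined to S5. C3 bears two methyl groups, and C6 is one of them. H6 sits on C6. On the right side the former H6 sits on C2, and the sulfur is neutral. H6-C6 breaks. H6-C2 forms. C6-C3 rises to a double bond, and C3-S5 drops to a single bond.

As drawn, from left to right, this step is a 1,4-shift of a hydrogen in a thiocarbonyl ylide, from an alkyl group on one ylide carbon to the other ylide carbon, giving a vinyl sulfide. This is one of two possible 1,4-hydrogen shifts of this thiocarbonyl ylide, and the other was not computed.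

I go back to the forecast. The forecaster reasoned that the hydrogens on C6 would be somewhat acidic next to the cationic sulfur. It reasoned that the carbanionic C2 would be a strong internal base within reach of H6. The forecaster thought the small cyclic arrangement would bend the transfer well away from linear, and that this would raise the barrier. The forecaster argued that a large driving force toward the neutral product would work against that. It judged that the barrier would come from those two effects in balance, and it guessed a value. The forecaster concluded that the transition state should be early. H6 should then still stand closer to C6 than to C2. The forecaster pictured H6-C6 stretched only a little and H6-C2 still long, and it guessed a length for each.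

Now the calculation, one thing at a time. What kind of point is the saddle? It has a single imaginary frequency of 1178i cm-1. What lies between the two ends? The path runs in one stage.

Next I want energies. Energies are given in electronic energy at ωB97M-V/def2-TZVP//B3LYP-D3(BJ)/def2-SVP in the gas phase, unless something else is named, and a barrier is counted from the reactant at its lowest located minimum. I begin with the whole step. It carries a reaction energy in electronic energy between the separate, relaxed molecules of the two sides at ωB97M-V/def2-TZVP//B3LYP-D3(BJ)/def2-SVP in the gas phase that comes to -42.8 kcal/mol.

Now the climb itself. The calculation gives a 15.1 kcal/mol barrier in electronic energy above the reactant at its lowest located minimum at ωB97M-V/def2-TZVP//B3LYP-D3(BJ)/def2-SVP in the gas phase. The blind forecast of 22.0 kcal/mol for the barrier in electronic energy above the reactant at its lowest located minimum at ωB97M-V/def2-TZVP//B3LYP-D3(BJ)/def2-SVP in the gas phase lies 6.9 kcal/mol over the calculated value.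

On to the geometry, starting with the bond being lost. The path has an H6-C6 distance of 1.10 Å at the reactant end of the path and an H6-C6 distance of 1.30 Å at the transition state. The forecast of 1.32 Å for H6-C6 is 0.02 Å longer than the calculated value and counts as a hit.

I take the new bond next. Its two values are an H6-C2 distance of 1.10 Å at the product end of the path and an H6-C2 distance of 1.62 Å at the transition state. The forecast of 1.50 Å for H6-C2 is 0.12 Å shorter than the calculated value.

Now the question of how far the bonds have come. By bond order is meant the Wiberg bond order in the IAO basis, by charge the IAO charge, at B3LYP-D3(BJ)/def2-SVP. At the saddle point I read a bond order of 0.35 for H6-C2 at the transition state and a bond order of 0.59 for H6-C6. Two other bonds belong here: the structure carries a bond order of 1.33 for C6-C3 and a bond order of 1.14 for S5-C2. How does the motion divide? Of the stretching of the two forming and breaking bonds in the imaginary mode, H6-C2 makes up 60%. Along the path H6-C6 and H6-C2 change together. H6-C2 has covered 37% of the way to its product bond order at the transition state, and H6-C6 has covered 38% of the way to its product bond order. H6-C6 and H6-C2 are about equally far along at the transition state. The two forming and breaking bonds have made 38% of their change in bond order on average at the transition state. The blind forecast that the transition state would be early holds: the transition state is early.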